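`O=[C:7]1[C@@H]([CH3:9])C[O:8]1`

Bond bookkeeping to start with: C9-C7 forms and O8-H9 forms, while C9-H9 breaks and O8-C7 breaks. Two bonds made, two bonds lost, all in the same step.

The starting material `C[C@H]1COC1=O` is a four-membered lactone ring that carries a methyl group on the carbon next to the carbonyl carbon. With labels it reads `O=[C:7]1[C@@H]([CH3:9])C[O:8]1`. C9 is the methyl carbon, H9 is one of its hydrogens, C7 is the carbonyl carbon and O8 is the ring oxygen attached to it. The product `O=C1C[C@H]1CO` is a three-membered ring ketone with a hydroxymethyl group on the ring. So the hydrogen moves from the methyl carbon to the ring oxygen, the oxygen lets go of the carbonyl carbon, and the methyl carbon takes its place there. The lactone ring opens and a carbocycle closes.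

At the saddle point the reacting atoms C9, H9, O8 and C7 form a ring of four atoms.

Questions to keep open while reading on. How high is the barrier for this step? How much does the number depend on the level chosen for the energy? What does the reaction energy come to?

Convention for these notes: what follows is electronic energy at B3LYP-D3(BJ)/def2-SVP in the gas phase wherever nothing else is named, with each barrier counted from the minimum at the reactant end of the path.

The optimised saddle point stands at a barrier of 93.7 kcal/mol in electronic energy above the minimum at the reactant end of the path at B3LYP-D3(BJ)/def2-SVP in the gas phase. For the two ends of the path, the calculation finds a reaction energy in electronic energy between the minima at the two ends of the path at B3LYP-D3(BJ)/def2-SVP in the gas phase that comes to 39.6 kcal/mol.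

Next level, a single point: a barrier of 94.5 kcal/mol in electronic energy above the minimum at the reactant end of the path at B3LYP/def2-SVP//B3LYP-D3(BJ)/def2-SVP in the gas phase. Against the geometry's own level, in electronic energy in the gas phase, the change from B3LYP-D3(BJ)/def2-SVP to B3LYP/def2-SVP//B3LYP-D3(BJ)/def2-SVP moves the barrier, counted from the minimum at the reactant end of the path, by 0.9 kcal/mol, which counts as about the same. The same single points yield a reaction energy in electronic energy between the minima at the two ends of the path at B3LYP/def2-SVP//B3LYP-D3(BJ)/def2-SVP in the gas phase that comes to 39.6 kcal/mol.

Then the third level, again as single points, with a barrier of 94.7 kcal/mol in electronic energy above the minimum at the reactant end of the path at M06-2X/def2-TZVP//B3LYP-D3(BJ)/def2-SVP in the gas phase. Its companion number is a reaction energy in electronic energy between the minima at the two ends of the path at M06-2X/def2-TZVP//B3LYP-D3(BJ)/def2-SVP in the gas phase that comes to 37.1 kcal/mol. As for the shift, in electronic energy in the gas phase, the change from B3LYP-D3(BJ)/def2-SVP to M06-2X/def2-TZVP//B3LYP-D3(BJ)/def2-SVP raises the barrier, counted from the minimum at the reactant end of the path, by 1.1 kcal/mol.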